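In the azide `O=[N+]([O-])c1cccc([N:8]=[N+:9]=[N-:7])c1`, N8 carries a benzene ring, and a nitro group stands on that ring meta to N8; N9 is the middle atom of the chain, and N7 is its end, bonded to N9 alone. In the alkyne `C[C:4]#[CH:1]`, C4 carries a methyl group and C1 carries a hydrogen atom. The whole step as drawn is `O=[N+]([O-])c1cccc([N:8]=[N+:9]=[N-:7])c1.C[C:4]#[CH:1]>>C[c:4]1[n:8](-c2cccc([N+](=O)[O-])c2)[n:9][n:7][cH:1]1`. As drawn, from left to right, this step is a 1,3-dipolar cycloaddition of an azide to an alkyne.

Two bonds form, N8-C4 and N7-C1. The aryl-bearing nitrogen N8 is joined to the methyl-bearing carbon C4, and the unsubstituted nitrogen N7 is joined to the hydrogen-bearing carbon C1. The product `C[c:4]1[n:8](-c2cccc([N+](=O)[O-])c2)[n:9][n:7][cH:1]1` contains a new ring of five atoms, three nitrogens and two carbons, in the sequence N8, N9, N7, C1, C4. N8-N9 and N9-N7 are drawn as double bonds in the azide, with a formal positive charge on N9 and a formal negative charge on N7; the product carries neither formal charge on these atoms. C4-C1 is drawn as a triple bond in the alkyne and as a ring bond in the product, where C4 and C1 each have three bonded neighbours. N8 also has three bonded neighbours in the product, the aryl carbon, N9 and C4, while N7 has two, N9 and C1.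

The zero of every barrier is the separated molecules; nothing was optimised in a solvent model: the gas-phase geometries are kept, and the energy in such a model is computed on them as they are; the barriers told here are electronic energies, all at B3LYP-D3(BJ)/def2-SVP. This step has a barrier of 13.2 kcal/mol in the gas phase and one of 15.5 kcal/mol in a conductor-like polarizable continuum model of acetonitrile; the shift with the change of medium is +2.3 kcal/mol. With 486 steps of this class counted, the shift of the barrier has +2.0 kcal/mol as its median and +1.0 kcal/mol to +3.1 kcal/mol as the span of eight in ten; this step belongs to those counted and lies within that span. If a further step of this class is in question, add 2.0 kcal/mol to its barrier in the gas phase to estimate the one in the conductor-like model of acetonitrile; the margin on that is 1.1 kcal/mol (so far does the span reach from its median); the margin is as wide as the shift scatters in the class and says nothing of a model's accuracy; with 1.1 kcal/mol of margin on 2.0 kcal/mol, eight cases of ten share the sign of the shift, while its size runs from +1.0 kcal/mol to +3.1 kcal/mol. This step's barrier by the rule is 13.2 kcal/mol plus 2.0 kcal/mol, which is 15.2 kcal/mol; computed in the conductor-like model of acetonitrile, the barrier is 15.5 kcal/mol, and that leaves 0.3 kcal/mol, inside the margin; without the 2.0 kcal/mol of the rule the gap is 2.3 kcal/mol.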